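Notes to self on the boat path of this rearrangement. What the forecaster could see: the two drawn structures, the list of bonds that change, the level and medium, and the question asked. What it could not see: any computed number at all, neither an energy nor a length nor a bond order.

The structures. The reactant is `C[Si](C)(C)C/[CH:3]=[CH:2]/[O:8][CH2:1][CH:5]=[CH2:4]` and the product is `C[Si](C)(C)C[C@@H:3]([CH2:4][CH:5]=[CH2:1])[CH:2]=[O:8]`. In the reactant O8 links the vinyl carbon C2 to the allylic methylene C1. C3 carries the methylene that bears the trimethylsilyl group. C4 is the free methylene end of the allyl part. O8-C1 breaks and C3-C4 forms. C2-O8 rises to a double bond, which gives the aldehyde. C1-C5 rises to a double bond as well. C3-C2 drops to a single bond, and C5-C4 drops to a single bond. The six reacting atoms close a ring at the saddle point, and the shape asked about is the boat.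

Now the forecast. The forecaster reasoned that the carbon-oxygen bond would cleave with some polar character, so that the breaking bond should run further than the forming carbon-carbon bond at the saddle point. It expected the forming distance to be the greater of the two, and it guessed a value for each. For the position on the path the forecaster judged that the saddle point would be central. For the barrier the forecaster reasoned from the chair path of the parent allyl vinyl ether. It expected the boat to cost extra through eclipsing across the ring and through a poor alignment of the two pi systems. The forecaster thought that the silicon-bearing group on C3 should donate electron density into the vinyl part, and that this would take back a small share of the extra cost. The allyl part carries no substituent, and the forecaster assumed that nothing there would move the barrier.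

On to the calculation, geometry to begin with. The breaking bond starts out as O8-C1 measuring 1.42 Å at the reactant end of the path. At the optimised saddle point I find O8-C1 measuring 1.99 Å at the transition state. The forecast of 1.95 Å for O8-C1 was 0.04 Å too short, which counts as a hit. The other end of the ring has C3-C4 measuring 2.46 Å, against C3-C4 measuring 1.53 Å at the product end of the path. About that distance, the blind forecast of 2.25 Å for C3-C4 at the transition state was 0.21 Å too short.

How far have the bonds come? A word on definitions: by bond order is meant the Wiberg bond order in the IAO basis, by charge the IAO charge, at B3LYP-D3(BJ)/def2-SVP. The two sigma bonds show a bond order of 0.38 for O8-C1 at the transition state and a bond order of 0.26 for C3-C4. As shares of the whole change, O8-C1 stands at 60% of its change in bond order, and C3-C4 stands at 26% of its change in bond order. The four bonds around the ring that only change order show a bond order of 1.42 for C2-O8, a bond order of 1.41 for C1-C5 and a bond order of 1.47 for C3-C2, and then a bond order of 1.56 for C5-C4. Averaged, the two forming and breaking bonds have made 43% of their change in bond order on average. On the position of the saddle point along the path, the blind forecast that the transition state would be central holds: the transition state is central.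

Charges, each atom beside its own starting value. The oxygen goes from O8 with a charge of -0.33 e at the reactant end of the path to O8 with a charge of -0.43 e at the transition state. The methylene it leaves goes from C1 with a charge of -0.04 e at the reactant end of the path to C1 with a charge of -0.14 e at the transition state.

Energies come at the end. The convention: what follows is electronic energy at ωB97M-V/def2-TZVP on geometries from B3LYP-D3(BJ)/def2-SVP in the gas phase wherever nothing else is named, with each barrier counted from the minimum at the reactant end of the path. The step as a whole has a -17.4 kcal/mol reaction energy in electronic energy between the minima at the two ends of the path at ωB97M-V/def2-TZVP//B3LYP-D3(BJ)/def2-SVP in the gas phase. The functional matters for the climb, worth noting for later: with the saddle point and the minima on both sides kept as optimised at B3LYP-D3(BJ)/def2-SVP, the barrier in electronic energy above the minimum at the reactant end of the path in the gas phase comes to 29.3 kcal/mol at B3LYP-D3(BJ)/def2-SVP, 28.3 kcal/mol at B3LYP-D3(BJ)/6-31G(d), 32.8 kcal/mol at PBE0-D3(BJ)/def2-SVP, 31.2 kcal/mol at PBE0-D3(BJ)/def2-TZVP and 35.9 kcal/mol at ωB97M-V/def2-TZVP. The blind forecast of 33.0 kcal/mol for the barrier in electronic energy above the minimum at the reactant end of the path at ωB97M-V/def2-TZVP//B3LYP-D3(BJ)/def2-SVP in the gas phase was 2.9 kcal/mol too low.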